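Which bonds have to be made and broken in `CC(=O)/[CH:7]=[N+:1](/C)[O-:8].C[C:9]([N+](=O)[O-])=[CH2:2]>>CC(=O)[C@@H:7]1[N:1](C)[O:8][C@@:9](C)([N+](=O)[O-])[CH2:2]1`, and what barrier does the calculation give for it?

The two bonds to be made are C7-C2 and O8-C9, and no bond breaks. The step drawn here, read from left to right, is a 1,3-dipolar cycloaddition of a nitrone to an alkene.

Take the nitrone. Its carbon C7 carries one hydrogen and an acetyl group and is double-bonded to N1. N1 carries a methyl group and a formal positive charge, and it is bonded to O8, which carries a formal negative charge. The chain C7, N1, O8 has C7 and O8 as its ends.

Now the alkene partner, a nitroalkene. Its double bond joins C2 and C9. C2 is a methylene end with two hydrogens. C9 carries a methyl group and a nitro group, and it has no hydrogen.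

The pairing of the ends is as drawn: C7 bonds to the methylene end C2, and O8 bonds to C9, the carbon with the nitro group. In the same step C7-N1 drops to a single bond and C2-C9 drops to a single bond. N1 and O8 are joined by a single bond on both sides of the arrow. At the transition state the reacting atoms form a ring of five atoms, and its shape is endo, with the acetyl carbonyl group s-trans to the reacting C7-N1 double bond.

The product has a new ring of five atoms, closed by the two new bonds. C7 now bears its hydrogen, the acetyl group, N1 and C2, and C9 bears O8, the methyl group, the nitro group and C2. C2 is a ring methylene, and N1 is a neutral ring nitrogen with its methyl group. Both C7 and C9 are drawn with a defined configuration.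

Barriers from the separated molecules, in electronic energy, in the gas phase, on geometries optimised at B3LYP-D3(BJ)/def2-SVP. From B3LYP/def2-SVP to B3LYP-D3(BJ)/def2-SVP this step's barrier goes from 12.4 kcal/mol to 3.0 kcal/mol: by -9.4 kcal/mol. That move has a median of -8.6 kcal/mol in its class (299 steps computed alike) and runs from -10.1 kcal/mol to -7.3 kcal/mol in eight of ten: this step lies inside that span. What to allow for on a next step of this class computed alike: 1.5 kcal/mol around the barrier at B3LYP/def2-SVP with the class's median added, as in eight of ten or more of these steps. For this step too the sum came within the allowance: 3.8 kcal/mol, 0.8 kcal/mol from its barrier at B3LYP-D3(BJ)/def2-SVP.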